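`FC(F)(F)Oc1cc2[c:7]([C:3](=[O:4])[O-:5])[n:9][o:8][c:10]2cc1Cl`

The reactant holds a five-membered ring fused to a benzene ring. The benzene ring bears a chlorine atom and a trifluoromethoxy group. The carboxylate group sits on C7, with C3 as its carbon and the formal negative charge on O5. Next to C7 in the ring stands N9, which is bonded to O8, and O8 is bonded to C10, a carbon of the benzene ring. The step as drawn is `FC(F)(F)Oc1cc2[c:7]([C:3](=[O:4])[O-:5])[n:9][o:8][c:10]2cc1Cl>>[O:4]=[C:3]=[O:5].FC(F)(F)Oc1cc([C:7]#[N:9])[c:10]([O-:8])cc1Cl`. Two bonds break in it, C3-C7 and N9-O8. On the right of the arrow, C3 stands in carbon dioxide with O4 and O5, C7 and N9 make up a cyano group on the benzene ring, and O8 stays on C10 and carries the formal negative charge.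

The step drawn here, read from left to right, is a Kemp decarboxylation, in which a 1,2-benzisoxazole-3-carboxylate loses carbon dioxide in one step as the N-O bond breaks.

The drawing fixes which bonds break; it says nothing about the height of the barrier, the place of the transition state or the order in which C3-C7 and N9-O8 give way. For all that comes, energies are given in electronic energy at B3LYP-D3(BJ)/ma-def2-SVP (with p functions on hydrogen) in a conductor-like polarizable continuum model of acetonitrile, unless something else is named, and a barrier is counted from the minimum at the reactant end of the path; the geometries were optimised in that medium too. In addition, the bond orders are of Wiberg's kind, in the IAO basis and the charges are IAO charges.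

On the way from the reactant end, the atoms to watch are C3, C7, N9 and O8: at 23% of the stretch of the path in which the bonds change the electronic energy at B3LYP-D3(BJ)/ma-def2-SVP (with p functions on hydrogen) in a conductor-like polarizable continuum model of acetonitrile is 12.0 kcal/mol above the minimum at the reactant end of the path, with C3-C7 at 1.61 Å (bond order 0.79), N9-O8 at 1.73 Å (0.77).

How high does the path go? The step has a barrier of 18.8 kcal/mol above the minimum at the reactant end of the path, in electronic energy at B3LYP-D3(BJ)/ma-def2-SVP (with p functions on hydrogen) in a conductor-like polarizable continuum model of acetonitrile. Beside it stands a barrier of 26.7 kcal/mol above the minimum at the reactant end of the path, in electronic energy at ωB97M-V/def2-TZVP//B3LYP-D3(BJ)/ma-def2-SVP (with p functions on hydrogen) in a conductor-like polarizable continuum model of acetonitrile.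

Where does the transition state lie? The transition state is reached at 53% of the stretch of the path in which the bonds change. How far have the bond changes come at that point? Judged by how far the bond changes have come at the transition state, 54% on average (under 40% early, over 60% late), the transition state is central; the per cent of the stretch says where it lies on the way, which is another measure. The path has a single stage.

Which of the two bonds, C3-C7 or N9-O8, has moved further at the transition state? N9-O8 is further along than C3-C7 at the transition state. And do these two bonds change together or one after the other? Along the path C3-C7 lags behind N9-O8. In figures, N9-O8 is half changed at 42% of the stretch of the path in which the bonds change, and C3-C7 is half changed at 58% of that stretch.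

For C3-C7 and N9-O8, then, at 98% of the stretch of the path in which the bonds change the electronic energy at B3LYP-D3(BJ)/ma-def2-SVP (with p functions on hydrogen) in a conductor-like polarizable continuum model of acetonitrile is 2.4 kcal/mol above the minimum at the reactant end of the path, with C3-C7 at 2.26 Å (bond order 0.08), N9-O8 at 2.48 Å (0.05). From the point at 98% of that stretch the energy has 29.4 kcal/mol yet to fall to the minimum at the product end of the path. The step shows a reaction energy between the minima at the two ends of the path, in electronic energy at B3LYP-D3(BJ)/ma-def2-SVP (with p functions on hydrogen) in a conductor-like polarizable continuum model of acetonitrile that comes to -27.0 kcal/mol.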